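In `CC(=O)[CH:2]=[N+:1]=[N-:8].C[CH:4]=[S:9]>>CC(=O)[C@H:2]1[N:1]=[N:8][C@H:4](C)[S:9]1`, an acetyl group sits on C2, the diazo carbon, and a methyl group sits on C4, the thiocarbonyl carbon. As drawn, from left to right, this step is a 1,3-dipolar cycloaddition of a diazo compound to a thiocarbonyl group. The left side holds two molecules. One is `CC(=O)[CH:2]=[N+:1]=[N-:8]`, a diazo ketone whose reacting chain runs from C2 through N1 to N8, with a formal positive charge on N1 and a formal negative charge on N8. The other is `C[CH:4]=[S:9]`, thioacetaldehyde, in which C4 is doubly bonded to S9. The right side holds one molecule, `CC(=O)[C@H:2]1[N:1]=[N:8][C@H:4](C)[S:9]1`, a five-membered ring of C2, N1, N8, C4 and S9. Two bonds are new on the product side: C2-S9 forms, joining the acetyl-bearing carbon to the sulfur, and N8-C4 forms, joining the terminal nitrogen to the methyl-bearing carbon. C2-N1 drops to a single bond, and S9-C4 drops to a single bond. The formal charges on N1 and N8 are gone from the product as drawn. C2 and C4 are both stereocentres in that product, and neither is one on the left side. Both reaction energies are taken between the separate, relaxed molecules of the two sides, the reactant side's energy being taken off the product side's; in this class two molecules become one; the level is B3LYP-D3(BJ)/def2-SVP in the gas phase, for geometries and harmonic frequencies too; 298.15 K, every species an ideal gas at 1 atm. In electronic energy the reaction energy is -23.8 kcal/mol, in free energy -6.4 kcal/mol: this step's correction comes to +17.4 kcal/mol. Two molecules end as one, so free motion has turned into vibration: the entropy term alone comes to +14.6 kcal/mol; zero-point energy and thermal enthalpy make up the other +2.8 kcal/mol of the correction. Class aside, over 22,021 computed steps in which two molecules become one, none larger than 28 non-hydrogen atoms, the corrections centre on a median of +18.1 kcal/mol, with four in five between +16.1 kcal/mol and +19.7 kcal/mol; so a step of no known class is estimated by its electronic reaction energy plus 18.1 kcal/mol, with 2.0 kcal/mol as the margin. That count is mostly of cycloadditions, though, and a whole class of any kind can lie outside its margin, often at about 15 kcal/mol. In this class by itself 71 steps are counted: a median correction of +17.6 kcal/mol, with four in five from +16.5 kcal/mol to +18.5 kcal/mol; this step's own correction lies inside that range. The class's rule gives a further step's reaction energy in free energy as its electronic reaction energy plus 17.6 kcal/mol, give or take 1.1 kcal/mol, as far as that range reaches from the median; the margins told here describe the correction's spread, not the reaction energy's accuracy. The coarser rule, worked on this step, gives -5.7 kcal/mol where the calculation has -6.4 kcal/mol: 0.7 kcal/mol apart, inside the coarser rule's margin of 2.0 kcal/mol. The class's rule, worked likewise: -23.8 kcal/mol plus 17.6 kcal/mol gives -6.2 kcal/mol, 0.2 kcal/mol from the computed -6.4 kcal/mol, inside the class's margin of 1.1 kcal/mol; the nearer estimate is the class's.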